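`C[C:5](C)([CH:4]=O)[C@@H:9](O)[CH:8]=O`

The ring of atoms in which the bonds change holds four atoms at the saddle point, C4, C5, C9 and C8, in the reaction `C[C:5](C)([CH:4]=O)[C@@H:9](O)[CH:8]=O>>C[C:5](C)=[CH:9]O.O=[CH:4][CH:8]=O`. The class of this step gathers steps that start from one molecule, drawn from two public data sets and recomputed at one level, in each of which, as here, a carbon-carbon bond forms, two carbon-carbon bonds break and a carbon-carbon single bond becomes a double bond. In the steps of one class the same bonds change and the same ones share an atom; the members have at most 10 non-hydrogen atoms. The reactant is an open-chain dialdehyde whose four-carbon backbone runs from C4 through C5 and C9 to C8. Both ends of that backbone are formyl groups: C4 and C8 each carry one hydrogen and a doubly bonded oxygen. C5 is a quaternary carbon, with two methyl groups beside its bonds to C4 and C9. C9 is a stereocentre, and it bears a hydroxyl group and one hydrogen beside its bonds to C5 and C8. The C5-C4 bond breaks and the C9-C8 bond breaks, which takes both formyl groups off the two inner carbons. The C4-C8 bond forms between the two formyl carbons, and C5-C9 rises to a double bond. One molecule gives two. The new double bond makes an enol, in which C5 now bears the two methyl groups and C9 the hydroxyl group and a hydrogen. The new single bond makes glyoxal, in which C4 and C8 each now bear a hydrogen and an oxygen. One level throughout, B3LYP-D3(BJ)/def2-SVP, geometries and harmonic frequencies included; 298.15 K, an ideal gas at 1 atm; in this class one molecule passes through the saddle point; each barrier is taken from the minimum at the reactant end of the path. From electronic to Gibbs free energy a barrier adds three changes: zero-point energy, thermal enthalpy, and entropy times minus the temperature. This step has an electronic barrier of 64.7 kcal/mol; in free energy it stands at 63.0 kcal/mol: a correction of -1.7 kcal/mol. In the 406 steps counted for this class the median correction is -2.1 kcal/mol, four in five from -3.5 kcal/mol to -1.0 kcal/mol; this step's correction lies inside that range. To estimate a further step of this class, take 2.1 kcal/mol off its electronic barrier and expect to be within 1.4 kcal/mol, as for at least four in five counted steps. The rule's answer for this step is 62.6 kcal/mol, the calculated barrier 63.0 kcal/mol; they part by 0.4 kcal/mol: inside the margin.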